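On seeing the two structures, the forecaster thought that the chain of three nitrogen atoms had two unlike ends and that the alkyne had two unlike carbons. Drawn in full, the reaction is `C/[N:2]=[N+:4](\C)[N-:5]c1cc(F)cc(F)c1.Cl[C:6]#[CH:3]>>C[N:2]1[N:4](C)[N:5](c2cc(F)cc(F)c2)[C:6](Cl)=[CH:3]1`.

As drawn, from left to right, this step is a 1,3-dipolar cycloaddition of an azimine to an alkyne.

Partner A is `C/[N:2]=[N+:4](\C)[N-:5]c1cc(F)cc(F)c1`, which bears N2, N4 and N5, and partner B is `[CH:3]#[C:6]Cl`, which bears C3 and C6. N2 bears a methyl group. N4 bears another methyl group and the formal positive charge. N5 bears the phenyl ring with its two fluorine atoms and the formal negative charge. On the alkyne, C3 carries hydrogen and C6 carries chlorine. Two bonds form, N2-C3 and N5-C6, while N2-N4 drops to a single bond and C3-C6 drops to a double bond. The product holds a five-membered ring.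

Which end of the dipole should meet which carbon? The forecaster reasoned that N5 would be the more nucleophilic end because the formal negative charge lay there. It reasoned that C6 would be the more electrophilic carbon because of the chlorine. The pairing of N5 with C6 should then be the stronger interaction. The forecaster expected N5-C6 to be the more advanced bond at the transition state, and it expected that bond to be shorter than N2-C3.

How high should the climb be, and how early the transition state? For the barrier, the forecaster reasoned that the dipole would be reactive and that the alkyne would owe its only activation to the chlorine. It argued that the complex would already have paid part of the entropy loss, and that mostly the cost of electronic distortion would remain. The forecaster expected the transition state to be early, because the stabilisation of the product should arrive late.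

What motion crosses the saddle point? The path runs in one stage, and the saddle point has a single imaginary frequency of 410i cm-1. In that mode, N2-C3 makes up 51% of the stretching of the two forming bonds in the imaginary mode, and N5-C6 makes up 49% of the stretching of the two forming bonds in the imaginary mode.

How long are the forming bonds there? The optimised structure has an N2-C3 distance of 2.04 Å at the transition state. The forecast of 2.30 Å for N2-C3 came out 0.26 Å too long. The other forming bond stands at an N5-C6 distance of 2.32 Å. The forecast of 2.15 Å for N5-C6 came out 0.17 Å too short. Side by side, N2-C3 at the transition state, 2.04 Å, is shorter than N5-C6, 2.32 Å. The finished ring has an N2-C3 distance of 1.39 Å at the product end of the path and an N5-C6 distance of 1.44 Å.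

How far have the bonds come at the saddle point? The bond orders are of Wiberg's kind, in the IAO basis and the charges are IAO charges, at B3LYP-D3(BJ)/def2-SVP. The new bonds appear with a bond order of 0.39 for N2-C3 at the transition state and a bond order of 0.24 for N5-C6. Within the partners, the computed structure has a bond order of 1.29 for N2-N4, a bond order of 1.29 for N4-N5 and a bond order of 2.43 for C3-C6. N2-C3 has made 34% of its change in bond order, and N5-C6 has made 24% of its change in bond order. The blind forecast that N5-C6 would be the more advanced and shorter bond does not hold. The two forming bonds have made 29% of their change in bond order on average. The blind forecast that the transition state would be early holds: the saddle point is early.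

Which way does charge move between the partners? Partner A has given up 0.07 e of charge at the transition state, and partner B has taken up 0.07 e of charge at the transition state. Among the frontier orbitals, the gap from the HOMO of partner B to the LUMO of partner A at B3LYP-D3(BJ)/def2-SVP, 5.8 eV, is smaller than the gap from the HOMO of partner A to the LUMO of partner B at B3LYP-D3(BJ)/def2-SVP, 6.7 eV.

What remains is the height of the climb. The level is ωB97M-V/def2-TZVP//B3LYP-D3(BJ)/def2-SVP in the gas phase and the energies are given in free energy (harmonic, 1 M), unless something else is named; a barrier is counted from the complex of the two partners. For the step as a whole, the calculation gives a reaction energy in free energy (harmonic, 1 M) between the minima at the two ends of the path at ωB97M-V/def2-TZVP//B3LYP-D3(BJ)/def2-SVP in the gas phase that comes to -43.4 kcal/mol. Reshaping the partners has its price, and the electronic distortion energy of partner A at B3LYP-D3(BJ)/def2-SVP in the gas phase, 12.6 kcal/mol, and that of partner B, 12.7 kcal/mol, are about the same. The 12.6 kcal/mol of electronic energy to distort partner A, the 12.7 kcal/mol of electronic energy to distort partner B and the electronic interaction energy of -13.7 kcal/mol between them add up to the barrier of 11.6 kcal/mol in electronic energy above the separated molecules at B3LYP-D3(BJ)/def2-SVP in the gas phase. The climb itself emerges from the calculation as a barrier in free energy (harmonic, 1 M) above the complex of the two partners at ωB97M-V/def2-TZVP//B3LYP-D3(BJ)/def2-SVP in the gas phase that comes to 23.4 kcal/mol. The blind forecast of 16.0 kcal/mol for the barrier in free energy (harmonic, 1 M) above the complex of the two partners at ωB97M-V/def2-TZVP//B3LYP-D3(BJ)/def2-SVP in the gas phase came out 7.4 kcal/mol too low.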